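Notes on `C[N:6]([C:1](c1ccc(Br)cc1)=[O:2])[SiH:4](C)C>>C/[N:6]=[C:1](\c1ccc(Br)cc1)[O:2][SiH:4](C)C`.

N6 carries three groups: a methyl group, the carbonyl carbon C1 and the dimethylsilyl silicon Si4, so this nitrogen has no hydrogen on it. Si4 carries two methyl groups and one hydrogen. C1 is double-bonded to O2 and carries a para-bromophenyl ring, with the bromine on the ring carbon opposite the one joined to C1. The reactant is a tertiary amide of para-bromobenzoic acid with silicon on its nitrogen. Si4 and O2 start out unbonded, and the path between them runs through N6 and C1.

The drawing has one step, in which the silyl group moves from nitrogen to oxygen: Si4-O2 forms and Si4-N6 breaks. In the same step, N6-C1 rises to a double bond and C1-O2 drops to a single bond. The product is a silyl imidate: O2 now bears silicon and C1, and N6 bears only C1 and its methyl group.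

31 reactions that we have computed ourselves make up a card (a summary in numbers, counted over reactions of one class) of this reaction's class: each is, as drawn, a 1,3-shift of a silyl group from nitrogen to oxygen; without exception they start from a carboxamide with a silyl group on nitrogen; their size: 12 to 18 non-hydrogen atoms in all. Energies are electronic energies at ωB97M-V/def2-TZVP//B3LYP-D3(BJ)/def2-SVP in the gas phase; a barrier counts from the minimum at the reactant end of the path. The card's median barrier is 18.5 kcal/mol, and eight of ten of its barriers lie between 12.9 kcal/mol and 20.1 kcal/mol. The card checks itself: one member is left out and estimated by the median of the rest, and so each in turn; the mean miss is 2.6 kcal/mol, and for 55% of the members the estimate comes within two kcal/mol. The estimate for this reaction is 18.5 kcal/mol: the median of the members beside it. Calculated, this reaction's barrier is 12.7 kcal/mol. This reaction's barrier falls under the lower end of the span of eight of ten of the card's barriers. Estimate and calculation lie 5.8 kcal/mol apart, the estimate too high; on the mean the card errs by 2.6 kcal/mol, so this miss is the larger. At the saddle point, for Si4-O2 the card's middle eight tenths run from 1.99 Å to 2.06 Å, the card's estimate is 2.04 Å, the calculated length 1.98 Å; for Si4-N6 the card's middle eight tenths run from 2.02 Å to 2.11 Å, the card's estimate is 2.09 Å, the calculated length 2.01 Å.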